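Both reactions start from the same ring, a five-membered ring of three carbons, one oxygen and one nitrogen, with an azido chain on the carbon between oxygen and nitrogen. With its labels, the hydrogen member runs as `c1c[n:4][c:7]([N:3]=[N+:2]=[N-:6])o1>>c1c[n:4]2[n:6][n:2][n:3][c:7]2o1`, and the trifluoromethoxy member as `FC(F)(F)Oc1co[c:7]([N:3]=[N+:2]=[N-:6])[n:4]1>>FC(F)(F)Oc1co[c:7]2[n:3][n:2][n:6][n:4]12`. In each, C7 carries the chain, N3 is the chain atom bound to C7, N2 is the central chain atom and N6 is its end. N4 is the ring nitrogen. The end of the chain closes on that ring nitrogen, and N4-N6 forms as a new bond.

One thing differs. The other ring carbon bonded to N4 bears a hydrogen atom in one member and a trifluoromethoxy group in the other. That carbon keeps its bonds as drawn, and it stands next to N4, an atom that gains a bond. What does this exchange do to the barrier of the ring closure? How far apart are N4 and N6 at each saddle point? How far has the new bond come by then? And where does each step end?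

Unless something else is named, an energy here is an electronic energy at ωB97M-V/def2-TZVP on geometries from B3LYP-D3(BJ)/def2-SVP in the gas phase, and a barrier is counted from the reactant at its lowest located minimum. For this pair, the calculation finds that going from the hydrogen member to the trifluoromethoxy member raises the barrier in electronic energy above the reactant at its lowest located minimum at ωB97M-V/def2-TZVP//B3LYP-D3(BJ)/def2-SVP in the gas phase by 2.6 kcal/mol, from 27.3 kcal/mol to 29.9 kcal/mol. Read at the level of the geometries, the barrier in electronic energy above the reactant at its lowest located minimum at B3LYP-D3(BJ)/def2-SVP in the gas phase for the hydrogen member, 29.5 kcal/mol, is lower than that for the trifluoromethoxy member, 32.8 kcal/mol.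

Now the two transition states, taken bond by bond. Bond orders are Wiberg bond orders in the IAO basis, at B3LYP-D3(BJ)/def2-SVP. The group stands next to N4, and the bond to ask about is N4-N6. In the optimised structures, N4-N6 at the transition state of the trifluoromethoxy member, 1.81 Å, is shorter than that bond at the transition state of the hydrogen member, 1.87 Å. Bond order is the second measure of that bond, and here the share of its change in bond order that N4-N6 has made at the transition state of the hydrogen member, 45%, and that at the transition state of the trifluoromethoxy member, 50%, are about the same. Along the path of each member, the transition state is central in both members.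

What remains is the end of the step, the fused products `c1cn2nnnc2o1` and `FC(F)(F)Oc1coc2nnnn12`. For these two products and their reactants, the reaction energy in electronic energy between the separate, relaxed molecules of the two sides at ωB97M-V/def2-TZVP//B3LYP-D3(BJ)/def2-SVP in the gas phase for the trifluoromethoxy member, 15.2 kcal/mol, is higher than that for the hydrogen member, 9.0 kcal/mol.

Does the N4-N6 distance at the transition state go along with the barrier in this pair?

In this pair the lower barrier in electronic energy above the reactant at its lowest located minimum at ωB97M-V/def2-TZVP//B3LYP-D3(BJ)/def2-SVP in the gas phase goes with the longer N4-N6 distance at the transition state.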